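`CO[C:1]1=[CH:8][C:2](=O)[C@H:7]1C(C)C`

A methoxy group sits on C1, a carbonyl oxygen on C2 and an isopropyl group on C7, while C8 carries one hydrogen. The reactant is a four-membered ring. Its atoms run C1, C8, C2, C7 and back to C1, and the double bond of the ring joins C1 and C8.

The reaction as drawn is `CO[C:1]1=[CH:8][C:2](=O)[C@H:7]1C(C)C>>CO/[C:1]([CH:8]=[C:2]=O)=[CH:7]\C(C)C`.

The step drawn here, read from left to right, is an electrocyclic ring opening of a cyclobutenone to a vinylketene.

C2-C7 breaks, and the ring opens. C2-C8 rises to a double bond. C1-C7 rises to a double bond. C8-C1 drops to a single bond. C2 ends up bonded to its oxygen and to C8, and C7 keeps the isopropyl group.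

What number belongs to the saddle point of this step? Which kind of energy does that number use, and from which point is it counted? As the convention for what comes, energies are given in electronic energy at ωB97M-V/def2-TZVP//B3LYP-D3(BJ)/def2-SVP in the gas phase, unless something else is named, and a barrier is counted from the reactant at its lowest located minimum. For this ring opening, the calculation finds a barrier of 27.8 kcal/mol in electronic energy above the reactant at its lowest located minimum at ωB97M-V/def2-TZVP//B3LYP-D3(BJ)/def2-SVP in the gas phase.

What happens to that figure as the bare electronic energy gives way to the next kind? Vibrations at the zero point enter, and the step then has a barrier of 25.9 kcal/mol in electronic energy with zero-point energy above the reactant at its lowest located minimum at ωB97M-V/def2-TZVP//B3LYP-D3(BJ)/def2-SVP in the gas phase. Thermal terms come next, with a barrier of 26.0 kcal/mol in enthalpy above the reactant at its lowest located minimum at ωB97M-V/def2-TZVP//B3LYP-D3(BJ)/def2-SVP in the gas phase. The harmonic treatment brings a barrier of 25.4 kcal/mol in free energy (harmonic, 1 atm) above the reactant at its lowest located minimum at ωB97M-V/def2-TZVP//B3LYP-D3(BJ)/def2-SVP in the gas phase. Handling the low modes after Grimme brings a barrier of 25.7 kcal/mol in free energy (low modes after Grimme, 1 atm) above the reactant at its lowest located minimum at ωB97M-V/def2-TZVP//B3LYP-D3(BJ)/def2-SVP in the gas phase. Going from electronic energy to free energy (low modes after Grimme, 1 atm) at B3LYP-D3(BJ)/def2-SVP in the gas phase lowers the barrier, counted from the reactant at its lowest located minimum, by 2.1 kcal/mol.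

Then comes the standard state. A standard state fixes the concentration of a dissolved species, or the pressure of a gas, at which its free energy is quoted. On the concentration footing, the step has a barrier of 25.4 kcal/mol in free energy (harmonic, 1 M) above the reactant at its lowest located minimum at ωB97M-V/def2-TZVP//B3LYP-D3(BJ)/def2-SVP in the gas phase. With the Grimme treatment on that footing, it has a barrier of 25.7 kcal/mol in free energy (low modes after Grimme, 1 M) above the reactant at its lowest located minimum at ωB97M-V/def2-TZVP//B3LYP-D3(BJ)/def2-SVP in the gas phase.

From where is the count made? Every barrier so far starts at the reactant at its lowest located minimum. The path through the saddle point ends on a minimum of its own. Counting from there yields a barrier of 27.8 kcal/mol in electronic energy above the minimum at the reactant end of the path at ωB97M-V/def2-TZVP//B3LYP-D3(BJ)/def2-SVP in the gas phase.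

Where does the step lead? The open chain `CO/C(C=C=O)=C\C(C)C` stands at the end of the path. The step has a reaction energy in electronic energy between the minima at the two ends of the path at ωB97M-V/def2-TZVP//B3LYP-D3(BJ)/def2-SVP in the gas phase that comes to 8.8 kcal/mol. It also has a reaction energy in electronic energy between the minima at the two ends of the path at B3LYP-D3(BJ)/def2-SVP in the gas phase that comes to 7.5 kcal/mol.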